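Two bonds change in `C1CC[C@H]2[N:1](C1)[C@@H](CC2)CNC(=O)c1c(OC)cc(c(c1)Cl)N.[CH2:3]([Br:6])C=C>>C=C[CH2:3][N@@+:1]12CCCC[C@@H]1CC[C@H]2CNC(=O)c1cc(Cl)c(N)cc1OC.[Br-:6]`: N1-C3 forms and C3-Br6 breaks. As drawn, the step is a displacement of halide from an alkyl halide by a tertiary amine. The substrate carries a bicycle of a five-membered and a six-membered ring that share one edge, with an amide side chain on the five-membered ring. N1 is bonded to three carbon atoms in the substrate; in the product it is bonded to four, C3 among them, and carries a formal positive charge, and Br6 stands alone as bromide. How high is the barrier of this step? Which kind of energy does that number belong to, and from which zero is it counted?

For the step at hand, barriers start from the separate molecules, as gas-phase electronic energy, save where noted. Both geometries and energies were computed with OrbMol v2, a neural network potential. This step has a 16.5 kcal/mol barrier above the separate molecules, in electronic energy. One initial conformer underlies the barrier.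

The next kind of energy on hand is free energy, with its low modes treated after Grimme. In that treatment, each vibration's entropy lies between that of a harmonic oscillator and that of a free rotor, and the softer the vibration, the closer to the rotor, while zero-point energy and enthalpy stay harmonic. Free energy (298 K and 1 atm, low modes after Grimme) instead of electronic energy lifts the barrier counted from the separated molecules by 15.0 kcal/mol. The free-energy picture gives the step a 31.5 kcal/mol barrier above the separated molecules, in free energy.

Which zero the number stands on is a further question: the two partners taken apart, or the two partners joined in one minimum? The electronic barrier is 8.6 kcal/mol higher from the complex of the two partners than from the isolated molecules. That second zero gives the step a 25.1 kcal/mol barrier above the complex of both partners, in electronic energy. The free-energy counterpart is a 26.5 kcal/mol barrier above the partners' complex, in free energy. The potential imitates ωB97M-V in def2-TZVPD.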